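`C#[C:1][C:7](N)(C=C)[C-:8]=[NH2+:9]`

The step needs one new carbon-carbon bond and the loss of an old one: C8-C1 forms and C7-C1 breaks. The ethynyl group, attached through C1, moves from C7 to the neighbouring C8. Around that shift, C8-N9 drops to a single bond and C7-C8 rises to a double bond. The formal negative charge on C8 and the formal positive charge on N9 in the drawn reactant are absent from the drawn product, which carries an amino group on each of C7 and C8.

This review takes two versions of the step side by side. The vinyl member is `C#[C:1][C:7](N)(C=C)[C-:8]=[NH2+:9]>>C#[C:1]/[C:8]([NH2:9])=[C:7](\N)C=C`, and the methyl member is `C#[C:1][C:7](C)(N)[C-:8]=[NH2+:9]>>C#[C:1]/[C:8]([NH2:9])=[C:7](/C)N`. They differ in one group on C7: a vinyl group in the first, a methyl group in the second. That group stands directly on an atom that loses a bond, and it forms and breaks no bond of its own. In the vinyl product, two carbon-carbon double bonds are joined through a single bond at C7; the methyl product has one carbon-carbon double bond.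

What does this exchange do to the barrier, and what does it do to the transition state? Here energies are given in electronic energy at ωB97M-V/def2-TZVP//B3LYP-D3(BJ)/def2-SVP in the gas phase, unless something else is named, and a barrier is counted from the minimum at the reactant end of the path. For the two steps, going from the vinyl member to the methyl member raises the barrier in electronic energy above the minimum at the reactant end of the path at ωB97M-V/def2-TZVP//B3LYP-D3(BJ)/def2-SVP in the gas phase by 2.1 kcal/mol, from 26.7 kcal/mol to 28.8 kcal/mol.

Now the transition states. In each, C1, C7 and C8 form a ring of three atoms, and C8-N9 lies outside it. Here bond orders are Wiberg bond orders in the IAO basis and charges are IAO charges, at B3LYP-D3(BJ)/def2-SVP. The varied group stands on C7. The bond to ask about is therefore C7-C1, set against C8-C1 on the neighbouring atom. Which of the two has come further in each member? C8-C1 is further along than C7-C1 at the transition state of the vinyl member, and at the transition state of the methyl member, C7-C1 is less advanced than C8-C1.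

What of the extent of each change and the charges on the three carbons involved? The two members are about the same in the share of its change in bond order that C8-C1 has made, the share of its change in bond order that C7-C1 has made, the charge on C8, the charge on C1 and the charge on C7, all at the transition state. And the place of the saddle point along the path? In the calculation, the transition state is central in both members.

Where does each step end? The reaction energy in electronic energy between the minima at the two ends of the path at ωB97M-V/def2-TZVP//B3LYP-D3(BJ)/def2-SVP in the gas phase for the methyl member, -36.0 kcal/mol, is higher than that for the vinyl member, -41.3 kcal/mol.

How far does the effect on the barrier hang on the method? One remaining pair of numbers lets the reader judge. The vinyl member has a barrier of 20.2 kcal/mol in electronic energy above the minimum at the reactant end of the path at B3LYP-D3(BJ)/def2-SVP in the gas phase for the vinyl member. The methyl member has a barrier of 22.7 kcal/mol in electronic energy above the minimum at the reactant end of the path at B3LYP-D3(BJ)/def2-SVP in the gas phase for the methyl member.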